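Which bonds change when ethane meets this nitro-bearing acid, and how far apart do two kinds of calculation put the barrier of that step?

Good question, so let us begin with the drawing: `C[CH3:1].O=[N+]([O-])[C:9](O)=[O:7]>>C[CH2:1][C:9](O)([N+](=O)[O-])[OH:7]`. Start with what sits at the reacting atoms. The left side holds two molecules. One is ethane, `C[CH3:1]`. Its carbon C1 bears three hydrogens, H1 among them, and a methyl group as its neighbour. The other molecule is `[O:7]=[C:9](O)[N+](=O)[O-]`, and it has a single carbon, C9. That carbon bears the doubly bonded oxygen O7, a hydroxyl group and a nitro group, attached through nitrogen. The nitrogen is drawn with a formal positive charge and one nitro oxygen with a formal negative charge, so the molecule is neutral overall. C9 carries no hydrogen. The steps of its class are taken from two public data sets and computed anew: those in which the same pattern of bonds between the same elements forms, breaks and changes in order.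

Now read the changes off the labels, with the drawing in front of you. C1-H1 breaks, so H1 parts from ethane. H1-O7 forms, so that hydrogen ends up on the oxygen that was doubly bonded. C1-C9 forms, so the ethane carbon is joined to the carbon of the acid. C9-O7 drops to a single bond. These changes belong to one step, and at the saddle point the reacting atoms C1, H1, O7 and C9 form a ring of four atoms. The product is `C[CH2:1][C:9](O)([OH:7])[N+](=O)[O-]`: C9 now bears an ethyl group, two hydroxyl groups and the nitro group.

Both barriers are electronic energies in the gas phase, counted from the separated molecules, on geometries from B3LYP-D3(BJ)/def2-SVP. At B3LYP/def2-SVP this step's barrier is 77.5 kcal/mol, at B3LYP-D3(BJ)/def2-SVP 72.8 kcal/mol: a move by -4.7 kcal/mol. Among the 89 steps of its class computed alike the median move is -4.8 kcal/mol; between -6.6 kcal/mol and -3.8 kcal/mol lie eight of ten: this step lies inside that span. The barrier at B3LYP/def2-SVP with the class's median added came within 1.8 kcal/mol of the barrier at B3LYP-D3(BJ)/def2-SVP in eight of ten or more of these steps: allow for as much on a next step of the class. For this step too the sum came within the allowance: 72.7 kcal/mol, 0.1 kcal/mol from its barrier at B3LYP-D3(BJ)/def2-SVP; with nothing added the two barriers lie 4.7 kcal/mol apart; this step is one of the 89 steps counted.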